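The forecaster could see the two drawn molecules, the product and the bonds that change; it had no energy, no distance and no optimised geometry to go on. The whole step is `CC[C:9]#[N+:2][CH2-:6].CC(=O)[C:4]#[CH:7]>>CC[C:9]1=[N:2][CH2:6][CH:7]=[C:4]1C(C)=O`. To fix the names, partner A is `[CH2-:6][N+:2]#[C:9]CC`, which bears N2, C6 and C9, and partner B is `[CH:7]#[C:4]C(C)=O`, which bears C4 and C7. As drawn, C6 is a methylene carbon with a formal negative charge, attached to the positively charged N2, and N2 is triply bonded to C9, which carries the ethyl group. In the other molecule C4 carries the acetyl group and C7 is the terminal carbon with one hydrogen. C9-C4 forms and C6-C7 forms, so a five-membered ring closes.

The forecaster reasoned that C6 is the nucleophilic end of its molecule and that C7 is the position of the triple bond that a nucleophile would attack. It reasoned that this pairing should give a good orbital match, so C6-C7 was expected to be the shorter of the two contacts at the saddle point and C9-C4 the longer. The acetyl group was thought to bring down the empty orbital of the triple bond, which should keep the climb small. The forecaster judged both molecules to be very reactive, and it therefore expected a small barrier out of the complex. With such a barrier and a large release of energy, the forecaster expected an early transition state, and it expected both new bonds to be still long there.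

Now to the optimised saddle point, starting with geometry. The carbon-carbon contact next to the acetyl group comes out as a C9-C4 distance of 2.59 Å at the transition state. The forecast of 2.75 Å for C9-C4 came out 0.16 Å too long. At the methylene end the calculation has a C6-C7 distance of 2.42 Å. For this contact, the forecast of 2.22 Å for C6-C7 came out 0.20 Å too short. For scale, the finished ring shows a C9-C4 distance of 1.50 Å at the product end of the path and a C6-C7 distance of 1.50 Å.

How far have the bonds come? A word on terms: by bond order is meant the Wiberg bond order in the IAO basis, by charge the IAO charge, at B3LYP-D3(BJ)/def2-SVP. In these terms, C9-C4 has made 10% of its change in bond order at the transition state, and C6-C7 has made 22% of its change in bond order. The triple bond of partner B appears as C4-C7 with a bond order of 2.61, and the bond from the methylene carbon to nitrogen as C6-N2 with a bond order of 1.42. Over both new bonds, the two forming bonds have made 16% of their change in bond order on average. On the position of the saddle point, the blind forecast that the transition state would be early holds: this is an early transition state.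

The motion across the top is a single imaginary frequency of 276i cm-1. Within that motion, of the stretching of the two forming bonds in the imaginary mode, C6-C7 makes up 89%. As for the course of the reaction, the path has a single stage, and along the path C6-C7 changes before C9-C4.

The frontier orbitals can be set side by side as well: the gap from the HOMO of partner B to the LUMO of partner A at B3LYP-D3(BJ)/def2-SVP, 7.3 eV, is larger than the gap from the HOMO of partner A to the LUMO of partner B at B3LYP-D3(BJ)/def2-SVP, 3.5 eV.

That leaves the energies, and their convention comes first: energies are given in electronic energy at ωB97M-V/def2-TZVP//B3LYP-D3(BJ)/def2-SVP in the gas phase, unless something else is named, and a barrier is counted from the complex of the two partners. Bending the two molecules into shape has its price: the electronic distortion energy of partner B at B3LYP-D3(BJ)/def2-SVP in the gas phase, 4.0 kcal/mol, is smaller than that of partner A, 9.4 kcal/mol. Against this cost stands an electronic interaction energy of -16.5 kcal/mol between the two distorted partners at the transition state at B3LYP-D3(BJ)/def2-SVP in the gas phase. From the separated molecules the saddle point has a barrier in electronic energy above the separated molecules at B3LYP-D3(BJ)/def2-SVP in the gas phase that comes to -3.2 kcal/mol. Ring closure comes with a reaction energy in electronic energy between the minima at the two ends of the path at ωB97M-V/def2-TZVP//B3LYP-D3(BJ)/def2-SVP in the gas phase that comes to -95.8 kcal/mol. Out of the complex, the step has a barrier in electronic energy above the complex of the two partners at ωB97M-V/def2-TZVP//B3LYP-D3(BJ)/def2-SVP in the gas phase that comes to 5.6 kcal/mol. On that height, the blind forecast of 7.0 kcal/mol for the barrier in electronic energy above the complex of the two partners at ωB97M-V/def2-TZVP//B3LYP-D3(BJ)/def2-SVP in the gas phase came out 1.4 kcal/mol too high, which counts as a hit.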